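Start with what hangs on the reacting atoms in `C/[N:9]=[N+:1](\C)[N-:2]c1cccc(Cl)c1.FC(F)(F)[C:5]#[CH:3]>>C[N:9]1[N:1](C)[N:2](c2cccc(Cl)c2)[CH:3]=[C:5]1C(F)(F)F`. The left-hand molecule, `C/[N:9]=[N+:1](\C)[N-:2]c1cccc(Cl)c1`, is a chain of three nitrogens. N9 at one end carries a methyl group and is drawn double-bonded to N1, the middle nitrogen, which carries a second methyl group and the formal plus charge. N2 at the other end carries the formal minus charge and an aryl ring: a phenyl ring with a chlorine meta to the nitrogen. The right-hand molecule, `[CH:3]#[C:5]C(F)(F)F`, is an alkyne with a trifluoromethyl group on C5 and a plain hydrogen on C3. The two ends of the triple bond differ, and so do the two ends of the nitrogen chain: methyl on N9, aryl on N2.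

The step drawn here, read from left to right, is a 1,3-dipolar cycloaddition of an azimine to an alkyne.

Reading across the arrow, I pair the atoms as the labels do. N9, the end with the methyl group, meets C5, the carbon with the trifluoromethyl group, and the new N9-C5 bond forms. N2, the end with the aryl ring, meets C3, the carbon with the hydrogen, and the new N2-C3 bond forms. Those are the two new bonds, and nothing breaks outright. N9-N1 drops to a single bond. C5-C3 goes from the triple bond of the alkyne to the double bond of the product. N1-N2 is drawn as a single bond on both sides of the arrow.

The product, `C[N:9]1[C:5](C(F)(F)F)=[CH:3][N:2](c2cccc(Cl)c2)[N:1]1C`, is a ring of five atoms: N9, N1, N2, C3 and C5, with no formal charges left in the drawing. Every ring atom keeps its group. The three nitrogens in a row carry methyl, methyl and aryl; C3 carries its hydrogen and C5 its trifluoromethyl group, which now stands next to the methyl-bearing N9.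

At the saddle point, the reacting atoms N9, N1, N2, C3 and C5 form a ring of five atoms. The path from that point down to both ends tells how far N9-C5 and N2-C3 have come there, and where this step stands among its kind.

A bond's progress is the share made of its change in Wiberg bond order from end to end of the path; the energies, electronic, in the gas phase, at B3LYP-D3(BJ)/def2-SVP, count from the complex of the two partners. The barrier comes to 15.9 kcal/mol, the reaction energy to -47.4 kcal/mol. The saddle point in numbers: N9-C5 2.10 Å (bond order 0.36) and N2-C3 2.15 Å (bond order 0.33). The 158 steps of its class, computed alike, have a median of 30% for how far the two forming bonds have come at the saddle point, and eight of ten lie between 28% and 32%; here it is 32% on the mean: this step lies at the upper edge of that span. Cut in two at their median reaction energy, -51.5 kcal/mol, these steps part so: the more downhill half has its saddle points at a median of 29%, the other half at 30%: in this class the two halves do not part clearly; this step is of the less downhill half. Three classes, computed alike and ordered by their median reaction energies, each with that median and, behind it, the median of how far the bonds have come at its saddle points: this step's class, 158 steps: -51.5 kcal/mol, 30%; a transfer of two hydrogens from formic acid to an imine, drawn as one step, 37 steps: -17.3 kcal/mol, 50%; a 1,3-dipolar cycloaddition of nitrous oxide to an alkene, 71 steps: +0.9 kcal/mol, 42%. At the more reliable ωB97M-V/def2-TZVP the median reaction energy for the 1,3-dipolar cycloaddition of nitrous oxide to an alkene would be about -5 kcal/mol in place of +0.9 kcal/mol, so over half of the steps counted for it are downhill, not uphill.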